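`C[S@:4](=O)[O:3][CH2:7][C:8](c1cccc(C#N)c1)=[CH2:1]`

In the allyl sulfinate, the central allyl carbon C8 carries a phenyl ring with a cyano group meta to C8. C8 is doubly bonded to the terminal methylene C1 and singly bonded to the methylene C7, which bears O3. O3 links C7 to the sulfur S4, and S4 also carries a methyl group and a doubly bonded oxygen without a label. S4 is drawn with a defined configuration and has three bonded neighbours in the reactant. The reaction as drawn is `C[S@:4](=O)[O:3][CH2:7][C:8](c1cccc(C#N)c1)=[CH2:1]>>C[S@@:4](=O)([CH2:1][C:8](c1cccc(C#N)c1)=[CH2:7])=[O:3]`. The step drawn here, read from left to right, is a [2,3] rearrangement of an allyl sulfinate to an allyl sulfone. In the reactant the allyl unit is attached to sulfur through oxygen, by way of C7, and C1 has no bond to S4. Two bonds are exchanged in the drawing: the C7-O3 bond breaks and the C1-S4 bond forms. The allyl double bond changes place in the same step, as C1-C8 drops to a single bond and C8-C7 rises to a double bond. O3-S4 rises to a double bond. At the saddle point, the reacting atoms S4, O3, C7, C8 and C1 form a ring of five atoms. In the product `[CH2:7]=[C:8]([CH2:1][S:4](C)(=O)=[O:3])c1cccc(C#N)c1`, S4 bears C1 as a new carbon neighbour and has two doubly bonded oxygens, while C7 is a terminal methylene on C8. B3LYP-D3(BJ)/def2-SVP, gas phase, for energies, geometries and harmonic frequencies alike; in this class one molecule passes through the saddle point, and both barriers count from the reactant at its lowest located minimum. To the electronic barrier is added the change in zero-point energy, the energy that a molecule's vibrations keep even at absolute zero. -1.3 kcal/mol: that is the correction of this step, whose barrier is 35.8 kcal/mol in electronic energy and 34.5 kcal/mol with zero-point energy. -1.1 kcal/mol is the median correction over 48 of the class's steps, and -1.4 kcal/mol to -0.9 kcal/mol holds four in five of them; the step told here lies inside that range. With 1.1 kcal/mol taken off, the electronic barrier met the barrier with zero-point energy within 0.3 kcal/mol in at least four of five counted steps; the same serves for a further step of the class. Tried on this step: 35.8 kcal/mol with 1.1 kcal/mol taken off comes to 34.7 kcal/mol; the calculation gives 34.5 kcal/mol: 0.2 kcal/mol off, inside the margin.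

How often such an estimate holds was counted on some computed cases of the class; for further cases it may hold less often.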